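Which bonds have to be made and broken at the named atoms in `N[CH2:3]O.C[C:4](=O)[OH:1]>>C[C:4](=O)[C@@H:3](N)O.[OH2:1]`, and how high is the barrier of this step? A carbon-carbon bond forms, a hydrogen-oxygen bond forms, a carbon-hydrogen bond breaks and a carbon-oxygen bond breaks: this pattern the step shares with the other members of its class, steps that start from two molecules, all from a public data set, all recomputed at one level. In the steps of one class the same bonds change and the same ones share an atom; the members have at most 10 non-hydrogen atoms.

In this step C3-C4 and H3-O1 form, and C3-H3 and C4-O1 break. One molecule is aminomethanol: its single carbon, C3, bears an amino group, a hydroxyl group and two hydrogens, and H3 is the reacting one of these. The partner is acetic acid: its carboxyl carbon, C4, bears a methyl group, a carbonyl oxygen and the hydroxyl oxygen O1, which carries a hydrogen of its own. Both molecules are neutral as drawn, and each side of the equation holds two molecules. In the main product the new bond joins the two carbons: C3 bears the amino group, the hydroxyl group, one hydrogen and the acetyl group, and is drawn as a stereocentre, while C4 is a ketone carbon between the methyl group and C3. The second product is water, made of O1, H3 and the hydrogen that O1 already carried. At the saddle point the reacting atoms C3, H3, O1 and C4 form a ring of four atoms.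

B3LYP-D3(BJ)/def2-SVP, gas phase, for energies, geometries and harmonic frequencies alike; in this class two molecules meet at the saddle point, and both barriers count from the separated molecules. No vibration is ever at rest; what all of them keep at absolute zero is the zero-point energy, and its change enters the barrier. This step's barrier: 68.5 kcal/mol in electronic energy, 65.9 kcal/mol with zero-point energy; the correction is -2.6 kcal/mol. 71 of this class's steps give a median correction of -3.0 kcal/mol; their middle four fifths span -4.0 kcal/mol to -2.1 kcal/mol; the step told here lies inside that range. Taking 3.0 kcal/mol off the electronic barrier of each of these steps gave the one with zero-point energy to within 1.0 kcal/mol in at least four cases in five: the margin to keep. Here: 68.5 kcal/mol less 3.0 kcal/mol leaves 65.5 kcal/mol, against 65.9 kcal/mol computed: 0.4 kcal/mol apart, inside the margin.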